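On seeing `[CH2:2]=[CH:9]/[CH:1]=[CH:7]\[C@@H:3](C)C1CC1` beside `[CH3:2]/[CH:9]=[CH:1]\[CH:7]=[C:3](/C)C1CC1`, the forecaster thought of a hydrogen passing from one end of a five-carbon diene unit to the other. What can be read off the drawings is plain enough. H3 sits on C3, and C3 also carries a methyl group and a cyclopropyl group. C3 is joined to C7, and the chain runs on through C1 and C9 to the methylene end C2. The bond H3-C3 breaks and the bond H3-C2 forms. C3-C7 rises to a double bond, and C7-C1 drops to a single bond. C1-C9 rises to a double bond, and C9-C2 drops to a single bond. The carbon skeleton is the same on both sides.

How did the reasoning go from there? The forecaster reasoned that the methyl and cyclopropyl groups on C3 would stabilise whatever partial radical or cationic character develops at that carbon. The bond from H3 to C3 should therefore be easier to stretch than in an unsubstituted chain. The forecaster judged that C2 would offer no such help on the receiving side. It reasoned that the product, with its alkene bearing extra carbon groups in place of a terminal methylene, would be the more stable side. That gain was expected to pull the barrier somewhat below the value of the parent hydrocarbon. The hydrogen was expected to sit a little closer to the carbon it leaves than to the carbon it joins. The forecaster concluded that the transition state would be central, since it pictured both partial bonds as alike in length and the double bonds as about midway in their shift.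

What has to be known first is where the hydrogen stands at the saddle point. At the start the optimised structure has H3-C3 measuring 1.10 Å at the reactant end of the path. For the forming bond the calculation finds H3-C2 measuring 1.44 Å at the transition state. On that distance, the forecast of 1.47 Å for H3-C2 is 0.03 Å longer than the calculated value and counts as a hit. The breaking bond appears with H3-C3 measuring 1.44 Å. The forecast of 1.38 Å for H3-C3 is 0.06 Å shorter than the calculated value and counts as a hit.

Is this saddle point really the motion of the hydrogen? The vibrational analysis has a single imaginary frequency of 1554i cm-1. Within that mode, H3-C3 makes up 53% of the stretching of the two forming and breaking bonds in the imaginary mode, and H3-C2 makes up 47% of the stretching of the two forming and breaking bonds in the imaginary mode.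

A length alone does not say how far a bond has come, and a measure has to be fixed before the question can be put: the charges are IAO charges and the bond orders are of Wiberg's kind, in the IAO basis, at B3LYP-D3(BJ)/def2-SVP. By that measure H3-C3 stands at 51% of its change in bond order at the transition state, and H3-C2 stands at 48% of its change in bond order. The carbon chain can be asked the same thing. One pair of its bonds shows a C7-C1 bond order of 1.48 and a C9-C2 bond order of 1.40. The other pair shows a C3-C7 bond order of 1.31 and a C1-C9 bond order of 1.44. The six changes come with a synchronicity of 0.97 at the transition state. As to the course of events, along the path the bonds change in one stage. Regarding the place of the saddle point between the two ends: the blind forecast that the transition state would be central holds: the saddle point is central.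

Does charge build up on the way? H3 carries a charge of 0.12 e on H3 at the reactant end of the path and a charge of 0.12 e on H3 at the transition state. C3 has a charge of -0.09 e on C3 at the reactant end of the path and a charge of -0.04 e on C3 at the transition state.

Only now comes the energy, and a convention is needed: unless something else is named, an energy here is a free energy (low modes after Grimme, 1 atm) at ωB97M-V/def2-TZVP on geometries from B3LYP-D3(BJ)/def2-SVP in the gas phase, and a barrier is counted from the reactant at its lowest located minimum. Which side lies where? The two sides are separated by a reaction energy of -4.0 kcal/mol in free energy (low modes after Grimme, 1 atm) between the separate, relaxed molecules of the two sides at ωB97M-V/def2-TZVP//B3LYP-D3(BJ)/def2-SVP in the gas phase. Does a surrounding medium matter to the height? In the continuum treatment, going from the gas phase to the SMD (solvation model based on density) continuum model of acetonitrile at B3LYP-D3(BJ)/def2-SVP, in electronic energy, moves the barrier, counted from the reactant at its lowest located minimum, by 0.5 kcal/mol, which counts as about the same. How does the height depend on the functional? One alternative yields a barrier in free energy (low modes after Grimme, 1 atm) above the reactant at its lowest located minimum at M06-2X/def2-TZVP//B3LYP-D3(BJ)/def2-SVP in the gas phase that comes to 37.2 kcal/mol. The geometry level itself yields a barrier in free energy (low modes after Grimme, 1 atm) above the reactant at its lowest located minimum at B3LYP-D3(BJ)/def2-SVP in the gas phase that comes to 33.9 kcal/mol. The reference treatment arrives at a barrier in free energy (low modes after Grimme, 1 atm) above the reactant at its lowest located minimum at ωB97M-V/def2-TZVP//B3LYP-D3(BJ)/def2-SVP in the gas phase that comes to 37.5 kcal/mol. Against this figure, the blind forecast of 33.5 kcal/mol for the barrier in free energy (low modes after Grimme, 1 atm) above the reactant at its lowest located minimum at ωB97M-V/def2-TZVP//B3LYP-D3(BJ)/def2-SVP in the gas phase lies 4.0 kcal/mol under the calculated value.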